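Begin with the groups on the reacting atoms in the reaction as drawn: `COC(=O)[N-:7]/[N+:3](C)=[N:1]/C.C[Se][CH:4]=[CH2:9]>>COC(=O)[N:7]1[N:3](C)[N:1](C)[C@@H:4]([Se]C)[CH2:9]1`. The step drawn here, read from left to right, is a 1,3-dipolar cycloaddition of an azimine to an alkene.

The azimine is `C/[N:1]=[N+:3](\C)[N-:7]C(=O)OC`, a chain of three nitrogens. N7, at one end, carries the ester group, with its carbonyl carbon bonded straight to that nitrogen, and it bears the formal negative charge. N3, in the middle, carries a methyl group and the formal positive charge. N1, at the other end, carries a methyl group of its own and is joined to N3 by the double bond of the chain. The two ends of the chain therefore differ: one nitrogen has a carbonyl carbon beside it, the other a methyl carbon.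

The alkene is `[CH2:9]=[CH:4][Se]C`. Its C4 carries one hydrogen and a selenium atom, and that selenium carries a methyl group. Its C9 is a methylene end with two hydrogens. The two alkene carbons differ as well: one bears selenium, the other bears hydrogens alone.

Two bonds form, N1-C4 and N7-C9. The nitrogen with the methyl group is thus bonded to the carbon with the selenium, and the nitrogen with the ester group is bonded to the methylene carbon. N1-N3 drops to a single bond, and C4-C9 drops to a single bond. New in the product is a saturated ring of five atoms, three nitrogens in a row closed by two carbons. Both formal charges are gone, and C4, still holding its selenium group, is now a stereocentre.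

Gas phase, electronic energies, barriers from the separated molecules; the geometries come from B3LYP-D3(BJ)/def2-SVP. The barrier of this step: 12.4 kcal/mol at M06-2X/def2-TZVP; 11.5 kcal/mol at ωB97M-V/def2-TZVP; the move, -0.9 kcal/mol. Of its class 162 steps are computed alike: for them that move has a median of -0.6 kcal/mol, and eight of ten lie between -1.4 kcal/mol and +0.2 kcal/mol: this step lies inside that span. In eight of ten or more of these steps the class's median, added to the barrier at M06-2X/def2-TZVP, gave the barrier at ωB97M-V/def2-TZVP to within 0.8 kcal/mol: on a next step of the class computed alike allow for that much. For this step too the sum came within the allowance: 11.8 kcal/mol, 0.3 kcal/mol from its barrier at ωB97M-V/def2-TZVP; taken as it is, the barrier at M06-2X/def2-TZVP misses that at ωB97M-V/def2-TZVP by 0.9 kcal/mol; this step is itself among the 162 steps counted.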